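`c1ccc(Oc2ccc[c:1]([N:9]=[N+:2]=[N-:6])[n:5]2)cc1`

Bonds to make and break: N5-N6 forms, joining the ring nitrogen N5 to the terminal azide nitrogen N6, and nothing breaks as drawn. C1-N9, drawn as a single bond in the reactant, gains double-bond character. N2-N6 lies inside the azide chain in the reactant and inside the new ring in the product.

The reactant is `c1ccc(Oc2ccc[c:1]([N:9]=[N+:2]=[N-:6])[n:5]2)cc1`, or without labels `[N-]=[N+]=Nc1cccc(Oc2ccccc2)n1`. Its central ring is a pyridine. Going round that ring from N5, there is C1, then three unlabelled carbons that each carry a hydrogen, then a carbon that carries the phenoxy group, and then N5 again. So N5 stands between the two substituted ring carbons. C1 carries the azide chain, attached through N9, with N2 in the middle and N6 at the free end. As drawn, N2 has a formal plus charge and N6 a formal minus charge, and the molecule is neutral overall. The phenoxy group is an oxygen bridging the pyridine carbon and an unsubstituted phenyl ring; none of its atoms is labelled.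

The product is `c1ccc(Oc2ccc[c:1]3[n:9][n:2][n:6][n:5]23)cc1`, or without labels `c1ccc(Oc2cccc3nnnn23)cc1`. Nothing leaves and nothing is added, so it is an isomer of the reactant. It has a six-membered ring fused to a five-membered ring of four nitrogens and one carbon. The atoms C1 and N5 are shared by both rings, and N9, N2 and N6 now complete the new ring. N5 sits at the ring fusion, with three ring bonds. The phenoxy group stays on the same carbon, directly bonded to N5, and the phenyl ring is unchanged. The product is drawn with no formal charges.

For this reaction's class there is a card, counted over 40 reactions that we computed ourselves; as drawn, each is an azide-tetrazole ring closure, and each has a path that joins its two ends; all of them start from a 2-azidopyridine with a group at position 6. At ωB97M-V/def2-TZVP//B3LYP-D3(BJ)/def2-SVP in the gas phase, all energies are electronic; a barrier counts from the minimum at the reactant end of the path. The card's barriers have a median of 20.2 kcal/mol; eight of ten lie between 19.6 kcal/mol and 22.3 kcal/mol. With each member left out in turn, the median of the others misses its barrier by 0.9 kcal/mol on the mean and comes within two kcal/mol for 88% of them. For this reaction the estimate, the median of the other members, is 20.2 kcal/mol. Its calculated barrier is 22.2 kcal/mol. Against the card's middle eight tenths this barrier lies at the span's upper edge. The estimate missed by 2.0 kcal/mol, too low; that is larger than the card's mean error of 0.9 kcal/mol. At the saddle point, for N5-N6 the card's middle eight tenths run from 1.89 Å to 1.98 Å, the card's estimate is 1.96 Å, the calculated length 1.89 Å. By how far its bonds have changed, this is a central transition state.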